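Note to self, the ring to keep in mind: at the transition state the reacting atoms form a ring of five atoms, and it belongs to this reaction: `CC(C)/[CH:3]=[S+:1]/[O-:5].C/[CH:2]=[CH:4]/c1ccco1>>CC(C)[C@@H:3]1[S:1][O:5][C@H:2](C)[C@H:4]1c1ccco1`. Going round that ring at the saddle point: C3, S1, O5, C2, C4, and back to C3.

Left side, one partner at a time. In the sulfur-containing partner, C3 carries an isopropyl group and one hydrogen and is double-bonded to S1, and S1 is single-bonded to O5. S1 bears the formal plus charge and O5 the formal minus charge. The other partner has a carbon-carbon double bond between C2 and C4. C2 carries a methyl group. C4 carries a furan ring, attached through the ring carbon next to the furan oxygen. The methyl group and the furan ring stand trans across that double bond as drawn.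

Right side: a single neutral molecule. Its saturated ring has five atoms, with S1 and O5 side by side in it, and the formal charges are gone. C3, C2 and C4 are drawn as stereocentres.

Now compare the two sides atom by atom. C3 has a new neighbour in C4, and O5 has a new neighbour in C2. So C3-C4 forms and O5-C2 forms: two new bonds, one at each end of the three-atom unit. C3-S1 drops to a single bond. C4-C2 drops to a single bond. S1-O5 is drawn as a single line on both sides. Note the connectivity as drawn: O5 ends up on the carbon with the methyl group, and C3 on the carbon with the furan ring. The bonds of the furan ring stay as they are, and so do those of the isopropyl and methyl groups. All of this is one reaction step, and its transition state is endo. Endo and exo go by the alkene's methyl group here, and not by its aryl group.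

Each number in a solvent rests on single points at the gas-phase geometries, in electronic energy at B3LYP-D3(BJ)/def2-SVP, and is set against the gas phase; the barrier is counted from the complex of the two partners; up to 0.5 kcal/mol counts as about the same. The calculation gives this step a barrier of 17.1 kcal/mol in the gas phase. C4 keeps its furan ring across the step. In the conductor-like model acetonitrile raises the barrier by 1.1 kcal/mol and toluene raises it by 0.5 kcal/mol: the second counts as about the same as in the gas phase. In SMD acetonitrile raises the barrier by 0.5 kcal/mol and toluene raises it by 0.2 kcal/mol: both count as about the same as in the gas phase. C3 keeps its isopropyl group across the step. The two continuum models part most for acetonitrile: SMD gives a barrier 0.6 kcal/mol lower than the conductor-like model. By charge is meant the IAO charge. The labelled atoms are C3, S1 and O5 of the sulfur-containing partner and C2 and C4 of the alkene partner; at them C3-C4 forms, O5-C2 forms, C3-S1 drops to a single bond and C4-C2 drops to a single bond. At the transition state the labelled atoms bear 0.55 e less charge, signs aside, than at the reactant end of the path. In every 100 steps computed alike whose labelled atoms bear over 0.10 e less charge, signs aside, at the transition state, acetonitrile in the conductor-like model lowers the barrier in 31, raises it in 34 and leaves it about the same in 35: this step belongs to the 34 with the higher barrier; in SMD acetonitrile leaves this step's barrier about the same. The def2-SVP basis is too small for the bonds of oxidised sulfur. With the geometries unchanged, a better level, ωB97M-V/def2-TZVP, gives this step a gas-phase barrier of 24.2 kcal/mol.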